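How high is the barrier for this motion? Begin with the drawing, and the answer will come in its turn. `C([C@@H:5]1[N:1]([C:6](=[O:2])[C@@H:3]2[CH2:7][C@H]2c2ccccc2)[CH2:4][C@H](CC)NC1=O)C(C)C` The step is a rotation about the bond from carbon to nitrogen of a tertiary amide. The axis joins N1 to the carbonyl carbon C6, which also holds O2 and C3. C3 belongs to a cyclopropane ring, whose other members are C7, a methylene, and a carbon bearing a phenyl group. N1 sits in a piperazinone ring, and its ring neighbours differ: C4 is a methylene, bonded to a carbon with an ethyl group, while C5 bears an isobutyl group and is bonded to the carbonyl of a second amide. OrbMol v2 (a neural network potential) produced the coordinates and energies. The drawing leaves several matters open. Which neighbour of N1 begins beside O2, and which ends there? How far does each torsion travel? Does the axis bond stretch on the way up? Does N1 keep its shape? Do the bonds around C6 respond? Does the cyclopropane ring stay still while the amide turns? Take the answers in order. C4 and C5 trade places: C4 is on the side of O2 at the outset, C5 at the finish. The torsion O2-C6-N1-C4 runs from about 0° through 68° at the top to about 165°. At the outset the torsion angle O2-C6-N1-C5 is about 160°, at the top -62°, at the finish about 0°. At the top both groups on N1 lean toward O2, one on each face of the carbonyl plane. At the outset C6-N1 is 1.37 Å, at the top 1.44 Å, at the finish 1.37 Å. The sum of the three bond angles at N1 goes from 357° at the outset to about 340° at the top and to 358° at the finish. C6-O2 runs from 1.22 Å through 1.21 Å at the top to 1.22 Å. C6-C3 goes from 1.50 Å through 1.48 Å at the top to 1.50 Å. A turn about C6-C3 comes with the motion: at the top the dihedral angle N1-C6-C3-C7 comes to -154°; it is about 165° at the outset and about 170° at the finish. The potential approximates ωB97M-V in def2-TZVPD. With the shape in hand, we can return to the opening question. The zero is the starting minimum, with gas-phase electronic energy. The amide has to clear a barrier of 19.2 kcal/mol. The path began from a single starting conformer. The step ends 2.5 kcal/mol above its start. The same saddle point gives a return barrier of 16.7 kcal/mol. Just one of the two paths over the top was computed.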